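The forecaster thought first of what the closed ring would cost. In `C/[C:4](N)=[CH:7]\[NH:1]N(C)N` the nitrogen N1 is already joined to C7, and C7 is doubly bonded to C4, which carries a methyl group and an amino group. For the step to reach `CN(N)[N@@H+:1]1[CH-:7][C@:4]1(C)N`, N1-C4 forms, so a ring of three atoms closes, with a formal positive charge drawn on N1 and a formal negative charge on C7.

The forecaster reasoned that nothing in the molecule would steady those two charges. It reasoned that the groups on C4 should make that carbon a poor target for N1. The forecaster argued that the lone pair on N1 would push toward C4 through the double bond, and that this should work against the attack. The product was therefore expected to lie high above the reactant. The forecaster inferred that the saddle point should look like the product, with the new bond close to its final length. The barrier was expected to exceed the cost of the reaction and to carry an added price for bending the angle at C7.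

What has to be known first is whether the path has one saddle point between these two minima. The calculation finds that the path runs in one stage, and the saddle point has a single imaginary frequency of 309i cm-1.

How long is the new bond there? The calculation gives N1-C4 at 1.73 Å at the transition state, against N1-C4 at 1.58 Å at the product end of the path.

A length says nothing about how the electrons are shared, and that needs a definition: by bond order is meant the Wiberg bond order in the IAO basis, by charge the IAO charge, at B3LYP-D3(BJ)/def2-SVP. At the saddle point the calculation gives an N1-C4 bond order of 0.54 at the transition state and a C4-C7 bond order of 1.08. On that scale, N1-C4 has made 74% of its change in bond order.

Where does the charge go? For the nitrogen the calculation gives a charge of -0.28 e on N1 at the reactant end of the path and a charge of -0.14 e on N1 at the transition state. For the carbon that it attacks the calculation gives a charge of 0.13 e on C4 at the reactant end of the path and a charge of 0.27 e on C4 at the transition state.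

How high is the climb? A convention is needed before any energy: unless something else is named, an energy here is an electronic energy at M06-2X/def2-TZVP on geometries from B3LYP-D3(BJ)/def2-SVP in the gas phase, and a barrier is counted from the minimum at the reactant end of the path. The calculation gives a reaction energy of 52.8 kcal/mol in electronic energy between the minima at the two ends of the path at M06-2X/def2-TZVP//B3LYP-D3(BJ)/def2-SVP in the gas phase. Does the height of the saddle point depend on the functional? According to the calculation, the same saddle point gives a barrier in electronic energy above the minimum at the reactant end of the path in the gas phase of 57.6 kcal/mol at B3LYP-D3(BJ)/def2-SVP, 54.6 kcal/mol at ωB97M-V/def2-TZVP and 55.3 kcal/mol at M06-2X/def2-TZVP.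

Now the items one at a time. On the length of the new bond: the blind forecast of 1.85 Å for N1-C4 at the transition state came out 0.12 Å too long, which counts as a hit. On the position of the saddle point along the path: the blind forecast that the transition state would be late holds: the saddle point is late. On the barrier: the blind forecast of 60.0 kcal/mol for the barrier in electronic energy above the minimum at the reactant end of the path at M06-2X/def2-TZVP//B3LYP-D3(BJ)/def2-SVP in the gas phase came out 4.7 kcal/mol too high.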